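`C[c:5]1o[c:1](N)[cH:7][c:8]1C`

What has to be made and broken at C1, C5, C7 and C8 in `C[c:5]1o[c:1](N)[cH:7][c:8]1C>>C[C:5]12O[C:1]1(N)[CH:7]=[C:8]2C`? Its class: steps of two public data sets, computed anew, in which bonds between the same elements form, break and change their order in the same pattern. Take the left side as drawn, and you are looking at a furan: a five-membered ring of one oxygen and four carbons. Written with localised bonds, it has a double bond between C1 and C7, another between C5 and C8, and a single bond between C7 and C8. What sits on those atoms? C1, next to the oxygen, bears an amino group. C5, the oxygen's other neighbour, bears a methyl group. C8 bears a second methyl group, and C7 bears the ring's one hydrogen. Now follow the changes with your finger on the drawing. One bond forms: C1-C5 forms across the ring, between the two carbons that flank the oxygen. C1-C7 drops to a single bond, C5-C8 drops to a single bond, and C8-C7 rises to a double bond. How many bonds break? None: both carbon-oxygen bonds stay, and the two sides are isomers. What, then, is new on the right? The new C1-C5 bond is shared by two rings, a three-membered ring of C1, C5 and the oxygen, and a four-membered ring of C1, C7, C8 and C5 that holds the one double bond left. C1 keeps its amino group and C5 its methyl group, and each of the two now has four single bonds. Counted from the minimum at the reactant end of the path: electronic energies, gas phase, geometries from B3LYP-D3(BJ)/def2-SVP throughout. This step's barrier reads 86.8 kcal/mol at M06-2X/def2-TZVP and 86.2 kcal/mol at ωB97M-V/def2-TZVP, a move by -0.6 kcal/mol. Its class, 59 steps computed alike, has a median of -1.2 kcal/mol for that change, with eight of ten from -2.1 kcal/mol to -0.6 kcal/mol: this step lies at the upper edge of that span. What to allow for on a next step of this class computed alike: 0.9 kcal/mol around the barrier at M06-2X/def2-TZVP with the class's median added, as in eight of ten or more of these steps. For this step the sum is 85.6 kcal/mol and the barrier at ωB97M-V/def2-TZVP 86.2 kcal/mol: 0.6 kcal/mol apart, within the allowance; without the median added the miss is 0.6 kcal/mol; this step is one of the 59 steps counted.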